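On seeing `C[C@@H:2]([O:7]O)[C@@H:4](C)[C:5](=O)O>>C[C@H:2]([C:5](=O)O)[C@H:4](C)[O:7]O`, the forecaster thought of an exchange of two groups across one carbon-carbon bond.

What does the drawing itself say? C2 carries a methyl group and a hydroperoxy group, bound through O7. Its neighbour C4 carries a methyl group and a carboxyl group, bound through C5. In the product the two groups have changed carbons: O7 stands on C4 and C5 stands on C2. So C2-O7 breaks and C4-C5 breaks, while C2-C5 forms and C4-O7 forms. Two bonds form and two break, and the reacting atoms make a ring of four atoms at the transition state.

What would that transition state look like? The forecaster pictured both groups crossing at once in a single doubly bridged arrangement. Each group would have to span two carbons, with its bonding electrons spread over a bent bridge. The forecaster reasoned that the two bridges would lie on top of one another in a small core.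

What should such a crossing cost? The forecaster argued that the carbonyl of the carboxyl group and the lone pairs of the oxygen could each help at a bridge, but it judged that neither would offer a pi system able to ease the climb dramatically. The forecaster assumed that no ionic or radical route would be open, and it reasoned its way to one figure for the barrier.

How long should the partial bonds to oxygen be? The forecaster pictured the oxygen bridging the two carbons almost equally. Both carbon-oxygen distances should then be stretched alike, and the forecaster guessed one value for the pair.

Where on the path should the saddle point lie? The forecaster reasoned that reactant and product would share one connectivity and differ in stereochemistry alone. It concluded that the transition state should be central, sitting symmetrically between the two ends.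

Now the structures from the calculation. Around O7, the optimised geometries have C2-O7 at 1.43 Å at the reactant end of the path and C2-O7 at 2.16 Å at the transition state. The forecast of 1.95 Å for C2-O7 is 0.21 Å shorter than the calculated value. For the new bond to oxygen they have C4-O7 at 1.42 Å at the product end of the path and C4-O7 at 2.15 Å at the transition state. The forecast of 1.95 Å for C4-O7 is 0.20 Å shorter than the calculated value.

The carboxyl carbon comes next. Its old bond appears as C4-C5 at 1.53 Å at the reactant end of the path and C4-C5 at 2.12 Å at the transition state. Its new bond appears as C2-C5 at 2.12 Å and C2-C5 at 1.53 Å at the product end of the path.

How high is the climb? Energies are given in electronic energy at M06-2X/def2-TZVP//B3LYP-D3(BJ)/def2-SVP in the gas phase, unless something else is named, and a barrier is counted from the minimum at the reactant end of the path. The two ends of the path are compared by a reaction energy in electronic energy between the minima at the two ends of the path at M06-2X/def2-TZVP//B3LYP-D3(BJ)/def2-SVP in the gas phase that comes to 0.0 kcal/mol. Keeping the structures of the saddle point and of the minima on both sides as B3LYP-D3(BJ)/def2-SVP gave them, the barrier in electronic energy above the minimum at the reactant end of the path in the gas phase is 89.9 kcal/mol at B3LYP-D3(BJ)/def2-SVP, 95.7 kcal/mol at ωB97M-V/def2-TZVP and 98.6 kcal/mol at M06-2X/def2-TZVP. The blind forecast of 58.0 kcal/mol for the barrier in electronic energy above the minimum at the reactant end of the path at M06-2X/def2-TZVP//B3LYP-D3(BJ)/def2-SVP in the gas phase lies 40.6 kcal/mol under the calculated value.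

What do the electrons do at the saddle point? By bond order is meant the Wiberg bond order in the IAO basis, by charge the IAO charge, at B3LYP-D3(BJ)/def2-SVP. At O7 the calculation has -0.23 e on O7 at the reactant end of the path and -0.45 e on O7 at the transition state. The comparison at C5 gives 0.51 e on C5 at the reactant end of the path and 0.41 e on C5 at the transition state. The two migration termini complete the set, C4 with -0.17 e on C4 at the reactant end of the path and 0.03 e on C4 at the transition state, and then C2 in the next sentence. For C2 the values are 0.11 e on C2 at the reactant end of the path and 0.03 e on C2 at the transition state.

How far has each bond come? The two bonds to O7 show C2-O7 with a bond order of 0.25 and C4-O7 with a bond order of 0.25. The two bonds to C5 show C4-C5 with a bond order of 0.31 and C2-C5 with a bond order of 0.31. Counted against the two ends, C2-O7 has made 76% of its change in bond order, and C4-O7 has made 24% of its change in bond order. On the carbon side, C4-C5 has made 68% of its change in bond order, and C2-C5 has made 32% of its change in bond order. Along the path C2-O7 changes before C4-O7, and along the path C4-C5 changes before C4-O7. Along the path the bonds change in one stage. On average the four forming and breaking bonds stand at 50% of their change in bond order at the transition state. The blind forecast that the transition state would be central holds: the saddle point is central.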